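Notes to self on one saddle point and the several numbers it goes by. Start with the drawing: `[CH:3]#[CH:1].COc1cccc([S:6][OH:4])c1>>COc1cccc([S@@:6]([CH:1]=[CH2:3])=[O:4])c1`. In the sulfur molecule, S6 carries the aryl ring, with its methoxy group meta to sulfur, and also O4, which holds H4. In the other molecule, C1 and C3 are the two ends of a triple bond, each with one hydrogen and nothing else on it. In the product, S6 carries the ring, C1 and a double bond to O4, while the former H4 is bonded to C3. The bond C3-C1 is drawn triple on the left and double on the right. Two bonds form, C3-H4 and C1-S6, and one breaks, O4-H4.

As drawn, from left to right, this step is a syn addition of a sulfenic acid to an alkyne over five centres, giving the vinyl sulfoxide.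

Open points for this step: how high is the barrier? From where is it counted, from the two molecules apart or from the complex they make? And what happens to the number when the structures stay and the method changes?

Unless something else is named, an energy here is an electronic energy at ωB97M-V/def2-TZVP on geometries from B3LYP-D3(BJ)/def2-SVP in the gas phase and a barrier is counted from the separated molecules. The calculation finds a barrier of 12.9 kcal/mol above the separated molecules, in electronic energy at ωB97M-V/def2-TZVP//B3LYP-D3(BJ)/def2-SVP in the gas phase for this step.

Now the starting point. The two partners also form a complex at the reactant end of the path, a minimum of its own, and that gives a second zero. The same saddle point carries a barrier of 18.9 kcal/mol above the complex of the two partners, in electronic energy at ωB97M-V/def2-TZVP//B3LYP-D3(BJ)/def2-SVP in the gas phase. Counted from the complex of the two partners the barrier in electronic energy at B3LYP-D3(BJ)/def2-SVP in the gas phase is 7.8 kcal/mol higher than counted from the separated molecules. The depth of the complex is no sharp number here: in a double-zeta basis close partners borrow each other's basis functions, and that lowers both the complex and the transition state by a few kcal/mol against the separated molecules.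

Next, the method. Keep every structure as it is and change only what evaluates the energy.

One set of structures, the saddle point and the minima on both sides as optimised at B3LYP-D3(BJ)/def2-SVP, gives a barrier in electronic energy above the separated molecules in the gas phase of 7.4 kcal/mol at B3LYP-D3(BJ)/def2-SVP, 15.9 kcal/mol at M06-2X/6-311+G(d,p), 13.5 kcal/mol at M06-2X/def2-TZVP, 5.0 kcal/mol at PBE0-D3(BJ)/def2-TZVP and 12.9 kcal/mol at ωB97M-V/def2-TZVP. Now the shifts against the level of the geometries, one at a time. In electronic energy in the gas phase, the change from B3LYP-D3(BJ)/def2-SVP to M06-2X/6-311+G(d,p)//B3LYP-D3(BJ)/def2-SVP raises the barrier, counted from the separated molecules, by 8.5 kcal/mol. Then the other basis set of the same functional: in electronic energy in the gas phase, the change from B3LYP-D3(BJ)/def2-SVP to M06-2X/def2-TZVP//B3LYP-D3(BJ)/def2-SVP raises the barrier, counted from the separated molecules, by 6.1 kcal/mol. And for the last of the three, in electronic energy in the gas phase, the change from B3LYP-D3(BJ)/def2-SVP to PBE0-D3(BJ)/def2-TZVP//B3LYP-D3(BJ)/def2-SVP lowers the barrier, counted from the separated molecules, by 2.4 kcal/mol.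

Where does the step lead? The vinyl sulfoxide `C=C[S@@](=O)c1cccc(OC)c1` stands at the other end of the path. The step has a reaction energy that comes to -25.3 kcal/mol between the minima at the two ends of the path, in electronic energy at ωB97M-V/def2-TZVP//B3LYP-D3(BJ)/def2-SVP in the gas phase. It also has a reaction energy that comes to -19.2 kcal/mol between the minima at the two ends of the path, in electronic energy at B3LYP-D3(BJ)/def2-SVP in the gas phase.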